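Question: which bonds change between the two sides of `C[C:3]#[N+:2][CH-:6]/[C:5](C)=[N:7]/C1CCCC1>>C[c:3]1[n:2][cH:6][c:5](C)[n:7]1C1CCCC1`, and what does this step come to in energy?

On the left, in `C[C:3]#[N+:2][CH-:6]/[C:5](C)=[N:7]/C1CCCC1`, a methyl group sits on C3, a second methyl group on C5, a hydrogen on C6 and a cyclopentyl group on N7. The step drawn here, read from left to right, is a ring closure of a C-imidoyl nitrile ylide to an imidazole.

The reactant is an open chain whose backbone runs through C3, N2, C6, C5 and N7, with C3 and N7 as its two ends. It bears a formal positive charge on N2 and a formal negative charge on C6. C3 and N2 are joined by a triple bond, and C5 and N7 by a double bond. The product, `C[c:5]1[cH:6][n:2][c:3](C)[n:7]1C1CCCC1`, has a ring of five atoms. The bond that closes this ring is C3-N7, a new bond between the two ends of the chain, and it is the one new connection on the product side. Nitrogen N7, which carries the cyclopentyl group, is now bonded to C3 as well as to C5. No connection between two atoms is gone. C3-N2, triple on the left, is double on the right. C5-N7 drops to a single bond, and C6-C5 rises to a double bond. The product side carries formal charges on none of its atoms.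

Both reaction energies are taken between the reactant and the product, each at its lowest located minimum, the reactant side's energy being taken off the product side's; energies, geometries and harmonic frequencies alike come from B3LYP-D3(BJ)/def2-SVP, gas phase; the class is one in which one molecule becomes another. The correction of this step is +3.5 kcal/mol: its reaction energy is -59.7 kcal/mol in electronic energy and -56.2 kcal/mol with zero-point energy. With the count of molecules unchanged no vibration is won from free motion or lost to it; each vibration holds zero-point energy even at absolute zero, and the correction comes from how stiff the vibrations are on either side. Class aside, over 14,077 computed steps in which one molecule becomes another, none larger than 26 non-hydrogen atoms, 0.0 kcal/mol is the median correction, and from -0.9 kcal/mol to +1.8 kcal/mol lie four in five; where no class is known, nothing is added to the electronic reaction energy; keep a margin of 1.8 kcal/mol. +3.0 kcal/mol is the median correction of 43 counted steps of this one class; four in five of them lie from +2.7 kcal/mol to +3.3 kcal/mol; this step's own correction lies over that range. To estimate the reaction energy with zero-point energy of a further step of this class, add 3.0 kcal/mol to its electronic reaction energy and allow 0.3 kcal/mol, that range's farthest reach from its median; the two margins come from how far the corrections scatter; the error of the level itself is in neither. Here the rule by the count of molecules leaves -59.7 kcal/mol as it stands, and the calculation gives -56.2 kcal/mol: a gap of 3.5 kcal/mol, outside that rule's margin of 1.8 kcal/mol. The class's rule on this step: -59.7 kcal/mol plus 3.0 kcal/mol gives -56.7 kcal/mol, 0.5 kcal/mol from the computed -56.2 kcal/mol, outside the class's margin of 0.3 kcal/mol; the nearer estimate is the class's.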